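The bonds to make and break can be read off `c1coc([C:7]2=[CH:2]CCC[C@@H:6]2[N:1]=[N+:3]=[N-:4])c1>>c1coc([C:7]2=[CH:6]CCC[C@H:2]2[N:4]=[N+:3]=[N-:1])c1`: N4-C2 has to form and N1-C6 has to break. As drawn, from left to right, this step is a [3,3]-sigmatropic shift of an allylic azide (Winstein rearrangement). The two sides of this step are mirror images of one molecule, which a drawing without stereo marks does not show: the step is degenerate. The reactant is a six-membered carbon ring with one double bond, C7-C2. C7 carries a furan ring, attached through the furan carbon next to its oxygen, and C2 carries one hydrogen. Three methylene groups link C2 round the ring to C6, which is bonded to C7 and carries one hydrogen and the azide group. In that azide, N1 sits on C6, N3 is the central nitrogen with a formal positive charge, and N4 is the free end with a formal negative charge. The reacting atoms form an open chain as drawn, running C2, C7, C6, N1, N3, N4, and the new bond joins its two ends. In the product C2 carries the azide through N4, with one hydrogen beside it, and N1 is now the free end with the formal negative charge. C7-C2 drops to a single bond, C6-C7 rises to a double bond, and C6 is left as an alkene carbon with one hydrogen. Geometries from B3LYP-D3(BJ)/def2-SVP; on them electronic energies in the gas phase, barriers from the reactant at its lowest located minimum. -2.1 kcal/mol: by so much this step's barrier moves from B3LYP-D3(BJ)/def2-SVP, 24.5 kcal/mol, to B3LYP-D3(BJ)/def2-TZVP, 22.4 kcal/mol. For that change the class's median is -2.2 kcal/mol over 141 steps computed alike; eight of ten lie between -2.7 kcal/mol and -1.6 kcal/mol; this step lies inside that span. Take what B3LYP-D3(BJ)/def2-SVP gives for the barrier of a next step computed alike, add the class's median, and the result estimates the B3LYP-D3(BJ)/def2-TZVP barrier within an allowance of 0.6 kcal/mol: the sum lay that near in eight of ten or more of the steps counted. Left as they are, this step's two barriers are 2.1 kcal/mol apart; the class's median added gives a sum of 22.3 kcal/mol, 0.1 kcal/mol away: within the allowance. None of the 141 steps counted is this step.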